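Faced with `[CH:4]#[C:7]CN1C(C(C)(c2cc(-c3ccc(n3C)C#N)cc(F)c12)C)=O.[N+:3](=[N:2]C1CCCCC1)=[N-:8]>>c1c(n(C)c(c1)-c1cc2c(c(c1)F)N(C[c:7]1[n:2]([n:3][n:8][cH:4]1)C1CCCCC1)C(=O)C2(C)C)C#N`, what does a forecaster think of first? The forecaster was shown the structures, the changing bonds, the method and the questions, and no number. The forecaster thought of a thermal step with no metal to assist it.

Read left to right, the step is a cycloaddition of an azide to a terminal alkyne that gives the 1,5-triazole.

C4 is the terminal alkyne carbon and C7 the internal one, joined to a methylene group on the amide nitrogen. In the azide, N2 bears the cyclohexyl ring and N8 is the terminal nitrogen. C4-N8 and C7-N2 form.

How high should the barrier be? The forecaster reasoned that the cost would come mostly from bending the nearly linear azide and the alkyne and from breaking their pi systems. The forecaster judged that the methylene group on the amide nitrogen would offer little activation. It assumed that contact between the partners would be partly lost at the transition state, which would add to the barrier. The forecaster expected a small further penalty from the cyclohexyl group sitting next to the substituted carbon C7.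

And the lengths of the new bonds? The forecaster expected an early transition state for an exothermic step, with C4-N8 and C7-N2 both long. Bond formation at C4-N8 should run ahead, since nothing would obstruct the approach at the terminal carbon. The forecaster pictured C7-N2 as a bond between two substituted centres. It reasoned that repulsion between the cyclohexyl group and the methylene substituent would hold that bond back. It expected C4-N8 to be the shorter of the pair and C7-N2 the longer.

Now the energies.

Geometries and energies were computed with OrbMol v2, a neural network potential. The potential approximates ωB97M-V with def2-TZVPD. A small network taught on related steps at the potential's target DFT level corrected geometries and energies alike.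

The zero is the partners' complex, with gas-phase electronic energy.

How much energy does the step release? The computation finds a reaction energy that comes to -72.1 kcal/mol between the minima at either end.

How high is the climb? The computed step has a barrier of 24.8 kcal/mol. The blind guess of 21.0 kcal/mol for the barrier ended up 3.8 kcal/mol too low. The start is one located arrangement of the partners, in one conformer, which need not be the lowest.

How far have the bonds changed at the saddle point? GFN2-xTB gave the Wiberg bond orders and the charges. On the alkyne side the optimised structure shows a C4-C7 bond order of 2.58 at the transition state. On the azide side it has an N2-N3 bond order of 1.47 and an N3-N8 bond order of 2.08. The new contacts carry a C4-N8 bond order of 0.29 and a C7-N2 bond order of 0.26.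

And the distances? The product shows C4-N8 of length 1.35 Å at the end of the path and a C7-N2 distance of 1.36 Å at the product end of the path. The saddle point has C4-N8 at 2.14 Å at the saddle; the guess of 2.05 Å for C4-N8 turned out 0.09 Å too short. The second contact has a C7-N2 separation of 2.12 Å at the transition state; the forecast of 2.22 Å for C7-N2 proved 0.10 Å too long.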